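Two bonds have to break in `COC[C:3]1=[C:8](C)[CH2:9][S@:4](=O)[O:2][CH2:6]1>>COC[C:3]([C:8](C)=[CH2:9])=[CH2:6].O=[S:4]=[O:2]`: C9-S4 and C6-O2. No bond joins atoms that were apart before. The rest of the change lies inside the six-membered ring of `COC[C:3]1=[C:8](C)[CH2:9][S@:4](=O)[O:2][CH2:6]1`. C9-C8 rises to a double bond, and C3-C6 rises to a double bond. C8-C3 drops to a single bond, and O2-S4 rises to a double bond. The ring opens into the diene `C=C(C)C(=C)COC` and `O=S=O`. As drawn, from left to right, this step is a retro-hetero-Diels-Alder loss of sulfur dioxide from a sultine to a diene. At the transition state the reacting atoms form a ring of six atoms, and its shape is exo.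

How high is the climb to that saddle point? Before any figure can answer, two further questions need a reply: from which point is the climb counted, and by which method is the energy obtained? Unless the sentence names something else, read every energy as electronic energy at ωB97M-V/def2-TZVP on geometries from B3LYP-D3(BJ)/def2-SVP in the gas phase and every barrier as measured from the reactant at its lowest located minimum. Counted in this way, the step has a barrier of 26.7 kcal/mol at ωB97M-V/def2-TZVP//B3LYP-D3(BJ)/def2-SVP in the gas phase, in electronic energy, above the reactant at its lowest located minimum.

Where else can the count begin? The path that runs down from the saddle point towards the sultine ends on a minimum, and that minimum is a starting point of its own. From there, the same saddle point stands at a barrier of 23.1 kcal/mol at ωB97M-V/def2-TZVP//B3LYP-D3(BJ)/def2-SVP in the gas phase, in electronic energy, above the minimum at the reactant end of the path.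

What becomes of the figure when the structures stay and the method changes? Level after level on the same structures (the saddle point and the minima on both sides, from B3LYP-D3(BJ)/def2-SVP), the barrier in electronic energy above the reactant at its lowest located minimum in the gas phase reads 22.4 kcal/mol at B3LYP-D3(BJ)/def2-SVP, 28.0 kcal/mol at PBE0-D3(BJ)/def2-SVP, 23.2 kcal/mol at PBE0-D3(BJ)/def2-TZVP, 27.3 kcal/mol at ωB97X-D/6-311+G(d,p) and 26.7 kcal/mol at ωB97M-V/def2-TZVP.

How far does each of the other levels stand from the one that supplied the geometries? With B3LYP-D3(BJ)/def2-SVP as the reference, PBE0-D3(BJ)/def2-SVP//B3LYP-D3(BJ)/def2-SVP gives a barrier, counted from the reactant at its lowest located minimum, that is 5.6 kcal/mol higher, in electronic energy in the gas phase. Next in the row, with B3LYP-D3(BJ)/def2-SVP as the reference, PBE0-D3(BJ)/def2-TZVP//B3LYP-D3(BJ)/def2-SVP moves the barrier, counted from the reactant at its lowest located minimum, by no more than 0.8 kcal/mol, in electronic energy in the gas phase: the two values count as about the same. Last, with B3LYP-D3(BJ)/def2-SVP as the reference, ωB97X-D/6-311+G(d,p)//B3LYP-D3(BJ)/def2-SVP gives a barrier, counted from the reactant at its lowest located minimum, that is 4.9 kcal/mol higher, in electronic energy in the gas phase.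

Where does the step lead, once the diene and the sulfur dioxide have formed?

The path has a reaction energy of 4.5 kcal/mol at B3LYP-D3(BJ)/def2-SVP in the gas phase, in electronic energy, between the minima at the two ends of the path.

The same path has a reaction energy of 1.8 kcal/mol at ωB97M-V/def2-TZVP//B3LYP-D3(BJ)/def2-SVP in the gas phase, in electronic energy, between the minima at the two ends of the path.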